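The forecaster could see the two drawn structures, the list of bonds that change, and the level and medium of the calculation to come; it could see no energy, no length and no bond order. The reactant is `CCNC(C)=C=N`, with its reacting atoms labelled as `C[C:5](=[C:2]=N)[NH:3][CH2:6]C`. An ethyl group hangs on the amine nitrogen N3, and N3 is bonded to C5, which carries a methyl group and a double bond to C2. C2 in turn is doubly bonded to a terminal nitrogen that bears one hydrogen. The product is `[H]/N=[CH:2]/[C:5](C)=[NH+:3]\[CH-:6]C`. In it the former H6 stands on C2, C6 carries a formal negative charge and N3 a formal positive charge. As drawn, C6-H6 breaks and C2-H6 forms. The atoms C6, N3, C5 and C2 link the two ends of the transfer, so the ring that H6 closes at the transition state counts five atoms.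

The forecaster reasoned that a product with separated charges should lie above the neutral reactant in the gas phase. From this it concluded that the transition state would be late, with C6-H6 expected to be considerably stretched and C2-H6 expected to be fairly short. The forecaster pictured a bent arrangement of C6, H6 and C2 in the ring. It reasoned that C2 and C6 would both have to change their hybridisation as the hydrogen crosses. The forecaster thought that the cost of breaking a carbon-hydrogen bond in such a geometry, added to the cost of making the charged product, should give a high barrier. For the geometry, the hydrogen was expected to stand slightly closer to C2 than to C6.

The geometry comes before the energy. For the forming bond the calculation gives C2-H6 measuring 1.35 Å at the transition state, against C2-H6 measuring 1.10 Å at the product end of the path. On this length, the blind forecast of 1.38 Å for C2-H6 at the transition state is 0.03 Å longer than the calculated value and counts as a hit. For the breaking bond the calculation gives C6-H6 measuring 1.52 Å, against C6-H6 measuring 1.11 Å at the reactant end of the path. On this second length, the blind forecast of 1.42 Å for C6-H6 at the transition state is 0.10 Å shorter than the calculated value and counts as a hit. The motion across the saddle point belongs to the hydrogen: the calculation finds a single imaginary frequency of 1230i cm-1, and of the stretching of the two forming and breaking bonds in the imaginary mode, C6-H6 makes up 56%.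

The next question is how high the saddle point lies. A convention is needed for that: unless something else is named, an energy here is an electronic energy at ωB97M-V/def2-TZVP on geometries from B3LYP-D3(BJ)/def2-SVP in the gas phase, and a barrier is counted from the minimum at the reactant end of the path. The calculation gives a 37.2 kcal/mol barrier in electronic energy above the minimum at the reactant end of the path at ωB97M-V/def2-TZVP//B3LYP-D3(BJ)/def2-SVP in the gas phase. On the barrier, the blind forecast of 36.0 kcal/mol for the barrier in electronic energy above the minimum at the reactant end of the path at ωB97M-V/def2-TZVP//B3LYP-D3(BJ)/def2-SVP in the gas phase lies 1.2 kcal/mol under the calculated value and counts as a hit.

What remains is the place of the saddle point between the two ends of the path, which is read from bond orders; bond orders are Wiberg bond orders in the IAO basis and charges are IAO charges, at B3LYP-D3(BJ)/def2-SVP. The calculation gives a C2-H6 bond order of 0.52 at the transition state and a C6-H6 bond order of 0.39. Set against the two ends of the path, C2-H6 stands at 56% of its change in bond order, and C6-H6 stands at 58% of its change in bond order. As drawn, the two bonds of the chain that change only in order are N3-C5, from single to double, and C5-C2, from double to single, while C6-N3 stays single; the transition state shows a C6-N3 bond order of 1.18 and a C5-C2 bond order of 1.39. On the position of the transition state, the blind forecast that the transition state would be late does not hold: the transition state is central.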